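Take the bonds that have to be made in `C[C:3]#[N+:2][O-:9].C/[CH:8]=[CH:5]/C=O>>C[C:3]1=[N:2][O:9][C@@H:5](C=O)[C@@H:8]1C`: C3-C8 and O9-C5. As drawn, from left to right, this step is a 1,3-dipolar cycloaddition of a nitrile oxide to an alkene.

What are you looking at on the left? There stands `C[C:3]#[N+:2][O-:9]`, acetonitrile oxide: a methyl group on C3, C3 triply bonded to N2, and N2 joined by a single bond to O9. Formally, N2 carries the positive charge and O9 the negative one. Its partner, `C/[CH:8]=[CH:5]/C=O`, is crotonaldehyde, drawn as the trans alkene. Its double bond runs between C8 and C5. C8 bears a methyl group and a hydrogen; C5 bears a hydrogen and the aldehyde group.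

Which end of the nitrile oxide meets which end of the alkene? As drawn, the carbon C3 bonds to C8, the alkene carbon with the methyl group, and the oxygen O9 bonds to C5, the alkene carbon with the aldehyde group. And what about the bonds already there? C3-N2 is a triple bond on the left and a double bond on the right, and C8-C5 drops to a single bond. N2-O9 is drawn single on both sides of the arrow. Nothing is drawn as breaking: each pair of atoms bonded on the left stays bonded on the right. At the saddle point, the reacting atoms form a ring of five atoms, and the aldehyde's carbonyl group is s-cis to the reacting C8-C5 double bond.

And the product, `C[C:3]1=[N:2][O:9][C@@H:5](C=O)[C@@H:8]1C`? It has a new five-membered ring of C3, N2, O9, C5 and C8, and the formal charges are gone. C3 now bears its methyl group, a double bond to N2 and the new bond to C8. C5 and C8 are now stereocentres, with the aldehyde group on C5 and the methyl group on C8, both outside the ring.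

Geometries from B3LYP-D3(BJ)/def2-SVP; on them electronic energies in the gas phase, barriers from the separated molecules. From M06-2X/def2-TZVP to ωB97M-V/def2-TZVP this step's barrier goes from 16.7 kcal/mol to 13.8 kcal/mol: by -2.9 kcal/mol. Among the 1,455 steps of its class computed alike the median move is -3.1 kcal/mol; between -3.7 kcal/mol and -2.2 kcal/mol lie eight of ten: this step lies inside that span. The barrier at M06-2X/def2-TZVP with the class's median added came within 0.9 kcal/mol of the barrier at ωB97M-V/def2-TZVP in eight of ten or more of these steps: allow for as much on a next step of the class. For this step the sum is 13.6 kcal/mol and the barrier at ωB97M-V/def2-TZVP 13.8 kcal/mol: 0.2 kcal/mol apart, within the allowance; taken as it is, the barrier at M06-2X/def2-TZVP misses that at ωB97M-V/def2-TZVP by 2.9 kcal/mol; this step is itself among the 1,455 steps counted.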